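Question: how far along its path does the saddle point of this step lie, how does that go with the reaction energy, and does this step go with its class?

Answer: at the reactant end of the path, before any bond has started to change, the two partners are the pyrone `O=c1cccco1` and the alkene `C=CC(OC)OC`, and the step as drawn is `O=c1o[cH:2][cH:8][cH:9][cH:6]1.COC(OC)[CH:3]=[CH2:1]>>COC(OC)[C@H:3]1[C@H:2]2OC(=O)[C@H:6]([CH:9]=[CH:8]2)[CH2:1]1`. As drawn, from left to right, this step is a Diels-Alder reaction of a 2-pyrone with an alkene.

The pyrone is a ring of five carbons and one oxygen. The ring oxygen is bonded to C2 on one side and to the carbonyl carbon on the other, and the carbonyl carbon is bonded to C6. Between C2 and C6 run C8 and C9, and each of these four ring carbons bears one hydrogen. Written with localised bonds, the ring has double bonds at C8-C2 and C6-C9 and a single bond at C9-C8. The two ends of this diene differ in their neighbours: C2 bears the ring oxygen, and C6 bears the carbonyl carbon.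

The double bond of the alkene is C1-C3. C1 is a methylene end and bears two hydrogens. C3 bears one hydrogen and the dimethoxymethyl group, a carbon that carries two methoxy groups and one hydrogen.

Two bonds form. C6-C1 joins the end of the diene beside the carbonyl carbon to the methylene end of the alkene. C2-C3 joins the end of the diene beside the ring oxygen to the alkene carbon that bears the dimethoxymethyl group. No bond breaks. C8-C2 drops to a single bond, C6-C9 drops to a single bond, C1-C3 drops to a single bond, and C9-C8 rises to a double bond.

The product is the bridged lactone `COC(OC)[C@@H:3]1[CH2:1][C@H:6]2[CH:9]=[CH:8][C@@H:2]1OC2=O`. C2 and C6 are its bridgeheads, and three bridges link them: the ring oxygen with the carbonyl carbon, C8 with C9, and C3 with C1. C2 now bears one hydrogen, the ring oxygen, C8 and C3. C6 bears one hydrogen, the carbonyl carbon, C9 and C1. C3 keeps its hydrogen and its dimethoxymethyl group, and C1 keeps its two hydrogens.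

At B3LYP-D3(BJ)/def2-SVP in the gas phase: electronic energies, counted from the complex of the two partners; a bond's progress is the share made of its change in Wiberg bond order between the path's two ends.

21.9 kcal/mol is the barrier, -22.0 kcal/mol the reaction energy.

The saddle point has C6-C1 at 2.25 Å (bond order 0.37) and C2-C3 at 2.18 Å (bond order 0.38).

There the two forming bonds have come 39% of their way on the mean; in its class, 181 steps computed alike, the median is 40% and eight of ten lie between 37% and 43%: this step lies inside that span.

Of these steps the half with a reaction energy of -14.4 kcal/mol or under has its saddle points at a median of 40%, the other half at 41%: within a point of each other: in this class the two halves do not part; this step is of the more downhill half.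

Three classes computed alike, in the order of their median reaction energies, each with that median and with the median of how far the bonds have come at its saddle points: 42 steps of the kind a 1,3-dipolar cycloaddition of a nitrile imine to an imine: -52.4 kcal/mol, 21%; this step's own class, 181 steps: -14.4 kcal/mol, 40%; 47 steps of the kind an addition of a carboxylic acid to a carbodiimide over a ring of six, giving the O-acylisourea: -5.9 kcal/mol, 48%.

On a next step of this step's class allow for 3 points to either side of the class's median: eight of ten or more of its steps lie within that. At the more reliable ωB97M-V/def2-TZVP the median reaction energy for this step's class would be about -21 kcal/mol in place of -14.4 kcal/mol.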